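The forecaster's first thought on seeing the structures was that the acetyl group would pull electron density out of the diazo unit. The drawing it looked at is this: `CC(=O)[CH:8]=[N+:2]=[N-:6].C[C:3]#[C:7]CO>>CC(=O)[C@H:8]1[N:2]=[N:6][C:7](CO)=[C:3]1C`. As drawn, from left to right, this step is a 1,3-dipolar cycloaddition of a diazo compound to an alkyne. Partner A is `CC(=O)[CH:8]=[N+:2]=[N-:6]`, which bears N2, N6 and C8, and partner B is `C[C:3]#[C:7]CO`, which bears C3 and C7.

In the drawing, C8 carries a hydrogen and the acetyl group, and N2 sits between C8 and N6. The alkyne has a methyl group on C3 and a hydroxymethyl group on C7. In the drawn product C8 is joined to C3 and N6 is joined to C7, so C8-C3 and N6-C7 are the two bonds that form, and a five-membered ring closes with C8, N2, N6, C7 and C3 in it. C8 keeps its hydrogen and its acetyl group in that ring. C8-N2 drops to a single bond, and C3-C7 is a triple bond on the left and a double bond on the right.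

The forecaster reasoned that the acetyl group would leave C8 less nucleophilic and the dipole electron-poor. N6 should become a somewhat better acceptor. The forecaster judged both alkyne substituents to be weakly donating, which would leave the alkyne only mildly electron-rich. The forecaster reasoned that the link between the two carbons would be the stronger interaction, and that C8-C3 should be the shorter of the two forming bonds at the transition state. Both forming bonds should still be long at that point. The alkyne would have to bend toward the shape of the ring. The forecaster argued that this bending and the loss of translational and rotational entropy should set the height of the free-energy barrier. The forecaster concluded that the transition state should be central because the alkyne would be only mildly activated and the dipole electron-poor.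

Now the calculation. The path has a single stage. At the saddle point the acetyl carbonyl group is s-trans to the C8-N2 double bond, and the reacting atoms form a ring of five.

How long are the new bonds there? For the new carbon-carbon bond the calculation has C8-C3 at 1.50 Å at the product end of the path and C8-C3 at 2.27 Å at the transition state. The forecast of 2.22 Å for C8-C3 was 0.05 Å too short, which counts as a hit. The new nitrogen-carbon bond has N6-C7 at 1.43 Å at the product end of the path and N6-C7 at 2.21 Å at the transition state. The forecast of 2.52 Å for N6-C7 was 0.31 Å too long. The guess that C8-C3 would be the shorter of the two forming bonds at the transition state does not hold.

How far have the bonds come by that point? Lengths alone leave this open, so bond orders come in. The bond orders are of Wiberg's kind, in the IAO basis and the charges are IAO charges, at B3LYP-D3(BJ)/def2-SVP. The bond order of C8-C3 at the transition state, 0.29, and that of N6-C7, 0.30, are about the same. The bonds already present stand at C8-N2 with a bond order of 1.25 at the transition state, C3-C7 with a bond order of 2.44 and N2-N6 with a bond order of 2.27. C8-C3 has covered 29% of the way to its product bond order, and N6-C7 has covered 27% of the way to its product bond order. The two forming bonds have made 28% of their change in bond order on average. The blind forecast that the transition state would be central does not hold: the transition state is early.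

What happens to the charge between the two molecules? Partner A has given up 0.03 e of charge at the transition state, and partner B has taken up 0.03 e of charge at the transition state.

Now to the energies. Here the level is ωB97M-V/def2-TZVP//B3LYP-D3(BJ)/def2-SVP in the gas phase, energies are told in free energy (low modes after Grimme, 1 M) and a barrier is measured from the separated molecules, save where something else is named. For the frontier orbitals of the two molecules, the gap from the HOMO of partner A to the LUMO of partner B at B3LYP-D3(BJ)/def2-SVP, 7.6 eV, is larger than the gap from the HOMO of partner B to the LUMO of partner A at B3LYP-D3(BJ)/def2-SVP, 4.8 eV.

The saddle point can be split into the cost of distorting each partner and the interaction between them. The 21.7 kcal/mol of electronic energy to distort partner A, the 11.8 kcal/mol of electronic energy to distort partner B and the electronic interaction energy of -18.8 kcal/mol between them add up to the barrier of 14.7 kcal/mol in electronic energy above the separated molecules at B3LYP-D3(BJ)/def2-SVP in the gas phase. The electronic distortion energy of partner B at B3LYP-D3(BJ)/def2-SVP in the gas phase, 11.8 kcal/mol, is smaller than that of partner A, 21.7 kcal/mol.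

What does a surrounding medium do to that electronic barrier? At B3LYP-D3(BJ)/def2-SVP, in electronic energy, the SMD (solvation model based on density) continuum model of toluene in place of the gas phase raises the barrier, counted from the separated molecules, by 1.8 kcal/mol. At B3LYP-D3(BJ)/def2-SVP, in electronic energy, the SMD (solvation model based on density) continuum model of acetonitrile in place of the gas phase raises the barrier, counted from the separated molecules, by 2.8 kcal/mol.

The whole step, from the two molecules to the ring, comes with a reaction energy of -33.4 kcal/mol at ωB97M-V/def2-TZVP//B3LYP-D3(BJ)/def2-SVP in the gas phase, in free energy (low modes after Grimme, 1 M), between the separate, relaxed molecules of the two sides.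

That leaves the free-energy barrier, the number a chemist asks for at the start. Keeping the structures of the saddle point and of the minima on both sides as B3LYP-D3(BJ)/def2-SVP gave them, the barrier in free energy (low modes after Grimme, 1 M) above the separated molecules in the gas phase is 27.5 kcal/mol at B3LYP-D3(BJ)/def2-SVP, 25.8 kcal/mol at B3LYP-D3(BJ)/6-31G(d), 30.7 kcal/mol at B3LYP-D3(BJ)/def2-TZVP, 29.6 kcal/mol at PBE0-D3(BJ)/def2-TZVP and 31.6 kcal/mol at ωB97M-V/def2-TZVP. The blind forecast of 29.0 kcal/mol for the barrier in free energy (low modes after Grimme, 1 M) above the separated molecules at ωB97M-V/def2-TZVP//B3LYP-D3(BJ)/def2-SVP in the gas phase was 2.6 kcal/mol too low.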